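`C[NH:6][C:7](=O)[O:8][CH2:2]C`

Look at C2-N6, C2-O8 and C7-N6, the bonds to be made and broken in `C[NH:6][C:7](=O)[O:8][CH2:2]C>>C[NH:6][CH2:2]C.O=[C:7]=[O:8]`. In this step a carbon-nitrogen bond forms, a carbon-nitrogen bond breaks, a carbon-oxygen bond breaks and a carbon-oxygen single bond becomes a double bond; the steps of its class, steps that start from one molecule, taken from two public data sets and computed anew, all share this pattern of bonds between the same elements. Of a structure only the changing bonds, and which of them have an atom in common, decide on membership; 10 non-hydrogen atoms is the largest member's size.

What is the starting molecule? It is a carbamate. Start at C7, a carbonyl carbon with three neighbours: its doubly bonded oxygen, the nitrogen N6 and the oxygen O8. What does N6 carry? A methyl group and one hydrogen. What does O8 carry? An ethyl group, attached through its methylene carbon C2, and C2 in turn bears the methyl group of that ethyl chain. Now read off the changes, label by label. C2-O8 breaks. C7-N6 breaks as well. C2-N6 forms. C7-O8 rises to a double bond. Which atoms take part in all of this? C2, N6, C7 and O8, and at the saddle point these reacting atoms form a ring of four atoms. What do you have at the product end? Two molecules. The new bond C2-N6 gives an amine, ethylmethylamine, where C2 now bears nitrogen in place of oxygen. C7, now free of nitrogen, is the carbon of carbon dioxide, with O8 as its second doubly bonded oxygen.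

Measured from the minimum at the reactant end of the path, the two barriers share one level, B3LYP-D3(BJ)/def2-SVP in the gas phase, which also gave geometries and harmonic frequencies; in this class one molecule passes through the saddle point. The energy that vibrations keep at absolute zero, the zero-point energy, differs between starting point and saddle point: that difference is added to the electronic barrier. A correction of -2.4 kcal/mol leads from this step's barrier of 65.4 kcal/mol in electronic energy to 63.0 kcal/mol with zero-point energy. Counted over 123 of the class's steps, the correction has a median of -1.9 kcal/mol; the middle four fifths reach from -2.9 kcal/mol to -1.2 kcal/mol; the step told here lies inside that range. The rule to carry over: electronic barrier less 1.9 kcal/mol gives the barrier with zero-point energy, within 1.0 kcal/mol for at least four in five counted steps. Tried on this step: 65.4 kcal/mol with 1.9 kcal/mol taken off comes to 63.5 kcal/mol; the calculation gives 63.0 kcal/mol: 0.5 kcal/mol off, inside the margin.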